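`C[CH2:7][OH:6].Clc1ccc([N:8]=[CH2:9])cc1`

The bonds to be made are H7-C9 and H6-N8, and the bonds to be broken are H7-C7 and O6-H6. The reaction as drawn is `C[CH2:7][OH:6].Clc1ccc([N:8]=[CH2:9])cc1>>C[CH:7]=[O:6].Clc1ccc([NH:8][CH3:9])cc1`. As drawn, from left to right, this step is an uncatalysed transfer of two hydrogens from an alcohol to an imine.

Both hydrogens start on the alcohol `C[CH2:7][OH:6]` and end on the imine `[CH2:9]=[N:8]c1ccc(Cl)cc1`. H6 sits on O6 and H7 sits on C7, two neighbouring atoms; the atoms that receive them, N8 and C9, are neighbours as well. O6 and C7 each lose one hydrogen, and N8 and C9 each gain one. C7 also bears a methyl group and one further hydrogen, which stays in place. C9 is a methylene end, and N8 bears the chlorinated ring.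

The drawing shows two further changes. C7-O6 rises to a double bond in `C[CH:7]=[O:6]`, and C9-N8 drops to a single bond in `[CH3:9][NH:8]c1ccc(Cl)cc1`, where C9 has become a methyl group and N8 carries the former H6. The methyl group on C7 and the chlorinated ring on N8 are drawn alike on both sides.

The way from one side to the other is a path of energy, and the calculation follows it. Read every energy as electronic energy at B3LYP-D3(BJ)/def2-SVP in the gas phase unless the sentence names something else, and every barrier as measured from the complex of the two partners. The bond orders are of Wiberg's kind, in the IAO basis. The atoms to look at on that path are H7, between C7 and C9, and H6, between O6 and N8. Once 25% of the stretch of the path in which the bonds change lies behind, the electronic energy at B3LYP-D3(BJ)/def2-SVP in the gas phase has come to 15.7 kcal/mol above the complex of the two partners; H7-C9 measures 1.77 Å (bond order 0.09), H6-N8 measures 1.55 Å (0.18), H7-C7 measures 1.11 Å (0.85), O6-H6 measures 1.00 Å (0.70).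

Where does the transition state lie? The transition state is reached at 53% of the stretch of the path in which the bonds change. How do H7-C9, H6-N8, H7-C7 and O6-H6 measure there? Once 53% of the stretch of the path in which the bonds change lies behind, the electronic energy at B3LYP-D3(BJ)/def2-SVP in the gas phase has come to 27.9 kcal/mol above the complex of the two partners; H7-C9 measures 1.50 Å (bond order 0.35), H6-N8 measures 1.18 Å (0.54), H7-C7 measures 1.28 Å (0.58), O6-H6 measures 1.29 Å (0.35).

How high is the transition state? The climb to it comes out as a 27.9 kcal/mol barrier in electronic energy above the complex of the two partners at B3LYP-D3(BJ)/def2-SVP in the gas phase. Beside that stands a 34.1 kcal/mol barrier in electronic energy above the complex of the two partners at ωB97M-V/def2-TZVP//B3LYP-D3(BJ)/def2-SVP in the gas phase.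

Is this transition state early, central or late? Early or late is judged here by the bond orders: on average the four forming and breaking bonds have come 48% of their way at the transition state (early under 40%, late over 60%), which makes it central; the place on the way, in per cent of the stretch, is a second measure. Along the path the bonds change in one stage.

On the far side of the transition state, look again at H7 and H6 and at the four bonds that hold them. Once 76% of the stretch of the path in which the bonds change lies behind, the electronic energy at B3LYP-D3(BJ)/def2-SVP in the gas phase has come to 13.9 kcal/mol above the complex of the two partners; H7-C9 measures 1.17 Å (bond order 0.77), H6-N8 measures 1.03 Å (0.76), H7-C7 measures 1.63 Å (0.16), O6-H6 measures 1.53 Å (0.13).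

Still, the path goes on beyond the point at 76% of that stretch: the energy there is still 26.3 kcal/mol above the minimum at the product end of the path. The calculation finds a -12.4 kcal/mol reaction energy in electronic energy between the minima at the two ends of the path at B3LYP-D3(BJ)/def2-SVP in the gas phase.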